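Question: in the step `C=[CH:7][CH2:1][C:6](O)=[O:4]>>C=[CH:7][O:4][C:6](O)=[CH2:1]`, which bonds change between the labelled atoms, how high is its barrier, and what margin goes with a further step of its class?

In this step a carbon-oxygen bond forms, a carbon-carbon bond breaks, a carbon-carbon single bond becomes a double bond and a carbon-oxygen double bond becomes a single bond; the steps of its class, steps that start from one molecule, taken from two public data sets and computed anew, all share this pattern of bonds between the same elements. In the steps of one class the same bonds change and the same ones share an atom; the members have at most 10 non-hydrogen atoms.

C6 is the carboxyl carbon: it bears a hydroxyl group and a double bond to the carbonyl oxygen O4. C1, its neighbour, is a methylene group that links C6 to C7. C7 is the inner carbon of a vinyl group, with one hydrogen and a double bond to an unlabelled methylene end. The reactant is vinylacetic acid, an open chain of four carbons with both oxygens on C6, and no atom in it carries a formal charge. In the step, C1-C7 breaks and the new bond C7-O4 forms, which takes the vinyl group from carbon to oxygen. C1-C6 rises to a double bond, and C6-O4 drops to a single bond. At the saddle point the reacting atoms C7, C1, C6 and O4 form a ring of four atoms. The product is a vinyl ether: O4 now bears two carbons, C6 and C7, and C1 is a methylene end doubly bonded to C6, which carries two oxygens.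

In this class one molecule passes through the saddle point; level, geometries and harmonic frequencies: B3LYP-D3(BJ)/def2-SVP; an ideal gas, 298.15 K, 1 atm; barriers count from the minimum at the reactant end of the path. A free energy of activation holds more than the electronic barrier: the changes in zero-point energy and thermal enthalpy, and the entropy change times minus the temperature. For this step the calculation gives 91.2 kcal/mol in electronic energy and 89.9 kcal/mol in free energy: its correction is -1.3 kcal/mol. In the 244 steps counted for this class the median correction is -1.8 kcal/mol, four in five from -3.2 kcal/mol to -0.4 kcal/mol; this step's correction lies inside that range. Taking 1.8 kcal/mol off the electronic barrier of each of these steps gave the one in free energy to within 1.4 kcal/mol in at least four cases in five: the margin to keep. The rule's answer for this step is 89.4 kcal/mol, the calculated barrier 89.9 kcal/mol; they part by 0.5 kcal/mol: inside the margin.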